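A: On seeing `C[C:8](=O)[C:7](C)(C)O[C:3](N)=[O:1]` drawn next to `C[C:8](=O)[O:1][C:3]1(N)O[C:7]1(C)C`, the forecaster thought of an acyl shift from carbon to oxygen. The acetyl carbon C8 leaves the quaternary carbon C7 and ends on the carbamate oxygen O1. C7 closes onto the carbamate carbon C3, so a three-membered ring of C7, C3 and the ester oxygen appears in the product.

B: What did it make of the cost?

A: The forecaster reasoned that the product would be the poorer structure, since a ketone carbon-carbon bond is traded for a bond in a small ring. It thought that cutting a carbon-carbon bond at a quaternary carbon with nothing to relay charge should be costly. It expected the two methyl groups on C7 and the amino group on C3 to help only slightly.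

B: And the geometry at the top?

A: The forecaster inferred that a climb toward a poorer product should give a late transition state. It pictured C7-C3 already drawn in and C7-C8 stretched, and it expected the acetyl group to bridge between C7 and O1.

B: Then to the calculation. Which atoms take part at the saddle point?

A: The reacting atoms C7, C8, O1 and C3 form a ring of four atoms there, and the path runs in one stage. The optimised saddle point has a single imaginary frequency of 543i cm-1.

B: Start with the ring-closing bond.

A: The optimised structure shows C7-C3 at 1.90 Å at the transition state, against C7-C3 at 1.48 Å at the product end of the path. The blind forecast of 1.95 Å for C7-C3 at the transition state was 0.05 Å too long, which counts as a hit.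

B: Now the bond that is cut.

A: It begins with C7-C8 at 1.56 Å at the reactant end of the path, and the saddle point shows C7-C8 at 2.28 Å at the transition state. On that distance, the forecast of 2.15 Å for C7-C8 was 0.13 Å too short, which counts as a hit.

B: And the acyl carbon's new partner?

A: The calculation finds C8-O1 at 1.54 Å, with C8-O1 at 1.35 Å at the product end of the path.

B: How far along are the three bonds? Define your measure.

A: A convention: by bond order is meant the Wiberg bond order in the IAO basis, by charge the IAO charge, at B3LYP-D3(BJ)/def2-SVP. On that scale C7-C3 has covered 34% of the way to its product bond order at the transition state, while C7-C8 has covered 70% of the way to its product bond order. For the acyl-oxygen contact, C8-O1 has covered 62% of the way to its product bond order.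

B: Averaged?

A: On average the three forming and breaking bonds stand at 55% of their change in bond order. As to where the saddle point lies, the blind forecast that the transition state would be late does not hold: this is a central transition state.

B: Energies, then. Under which convention?

A: As follows: unless something else is named, an energy here is an electronic energy at ωB97M-V/def2-TZVP on geometries from B3LYP-D3(BJ)/def2-SVP in the gas phase, and a barrier is counted from the minimum at the reactant end of the path. Between the two ends of the path there is a reaction energy in electronic energy between the minima at the two ends of the path at ωB97M-V/def2-TZVP//B3LYP-D3(BJ)/def2-SVP in the gas phase that comes to 26.3 kcal/mol.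

B: And the height of the saddle point?

A: Two functionals come in turn, with a barrier in electronic energy above the minimum at the reactant end of the path at B3LYP-D3(BJ)/def2-SVP in the gas phase that comes to 80.4 kcal/mol. Next stands a barrier in electronic energy above the minimum at the reactant end of the path at M06-2X/def2-TZVP//B3LYP-D3(BJ)/def2-SVP in the gas phase that comes to 80.5 kcal/mol.

B: And the reference level?

A: There the computed climb is a barrier in electronic energy above the minimum at the reactant end of the path at ωB97M-V/def2-TZVP//B3LYP-D3(BJ)/def2-SVP in the gas phase that comes to 81.2 kcal/mol. The blind forecast of 52.0 kcal/mol for the barrier in electronic energy above the minimum at the reactant end of the path at ωB97M-V/def2-TZVP//B3LYP-D3(BJ)/def2-SVP in the gas phase was 29.2 kcal/mol too low.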